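`Clc1ccc([CH:8]=[N+:2]=[N-:7])cc1.COCC[C:3]#[CH:9]`

The bonds to be made are C8-C9 and N7-C3, in the reaction `Clc1ccc([CH:8]=[N+:2]=[N-:7])cc1.COCC[C:3]#[CH:9]>>COCC[C:3]1=[CH:9][C@H:8](c2ccc(Cl)cc2)[N:2]=[N:7]1`. The diazo compound carries the chlorophenyl ring on C8, and the alkyne carries the methoxyethyl chain on C3, with a hydrogen on C9. C8-N2 drops to a single bond in the same step. C9-C3 is drawn triple on one side and double on the other. The ring drawn in the product holds five atoms: C3, C9, C8, N2 and N7.

The step drawn here, read from left to right, is a 1,3-dipolar cycloaddition of a diazo compound to an alkyne.

Before I plan around this step, I want three answers. How high is the barrier? How far does that figure move when the kind of energy changes? Where does the step end?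

Unless something else is named, barriers are counted from the separated molecules and given in electronic energy, in the gas phase, at ωB97M-V/def2-TZVP//B3LYP-D3(BJ)/def2-SVP. I start with the plain number: the calculation gives a barrier of 16.7 kcal/mol at ωB97M-V/def2-TZVP//B3LYP-D3(BJ)/def2-SVP in the gas phase, in electronic energy, above the separated molecules.

Zero-point energy is the vibrational energy a molecule keeps even at absolute zero. With that term included, the saddle point stands at a barrier of 17.5 kcal/mol at ωB97M-V/def2-TZVP//B3LYP-D3(BJ)/def2-SVP in the gas phase, in electronic energy with zero-point energy, above the separated molecules. Going from electronic energy to electronic energy with zero-point energy at B3LYP-D3(BJ)/def2-SVP in the gas phase moves the barrier, counted from the separated molecules, by 0.8 kcal/mol: the two values count as about the same.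

Enthalpy is the next kind to look at, and there the step shows a barrier of 17.2 kcal/mol at ωB97M-V/def2-TZVP//B3LYP-D3(BJ)/def2-SVP in the gas phase, in enthalpy, above the separated molecules. Going from electronic energy to enthalpy at B3LYP-D3(BJ)/def2-SVP in the gas phase moves the barrier, counted from the separated molecules, by 0.5 kcal/mol: the two values count as about the same.

Free energy is the one I turn to next. In the harmonic treatment the step has a barrier of 29.3 kcal/mol at ωB97M-V/def2-TZVP//B3LYP-D3(BJ)/def2-SVP in the gas phase, in free energy (harmonic, 1 atm), above the separated molecules. Going from electronic energy to free energy (harmonic, 1 atm) at B3LYP-D3(BJ)/def2-SVP in the gas phase raises the barrier, counted from the separated molecules, by 12.6 kcal/mol.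

Changing the low modes alone brings a barrier of 30.9 kcal/mol at ωB97M-V/def2-TZVP//B3LYP-D3(BJ)/def2-SVP in the gas phase, in free energy (low modes after Grimme, 1 atm), above the separated molecules. Changing the standard state alone brings a barrier of 27.4 kcal/mol at ωB97M-V/def2-TZVP//B3LYP-D3(BJ)/def2-SVP in the gas phase, in free energy (harmonic, 1 M), above the separated molecules. Changing both brings a barrier of 29.0 kcal/mol at ωB97M-V/def2-TZVP//B3LYP-D3(BJ)/def2-SVP in the gas phase, in free energy (low modes after Grimme, 1 M), above the separated molecules. Every one of these figures belongs to the same saddle point.

That leaves the third question, the end of the path. The step has a reaction energy of -48.8 kcal/mol at ωB97M-V/def2-TZVP//B3LYP-D3(BJ)/def2-SVP in the gas phase, in electronic energy, between the minima at the two ends of the path. The path carries a reaction energy of -43.3 kcal/mol at B3LYP-D3(BJ)/def2-SVP in the gas phase, in electronic energy, between the minima at the two ends of the path.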